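Look at the two molecules as drawn before you think about any energy. The diene is `CC(=O)O/[CH:6]=[CH:3]\[CH:5]=[CH2:4]`: four carbons in a row, C6, C3, C5 and C4, with an acetoxy group attached through its oxygen to the end carbon C6, while C4 is a plain methylene end. The partner is `O=C1OC[CH:7]=[CH:1]1`, a five-membered lactone whose ring double bond joins C7 and C1; C1 sits next to the ring carbonyl, C7 next to the ring methylene. What has to happen? C4-C7 forms and C6-C1 forms. C4-C5, C3-C6 and C7-C1 each drop to a single bond, and C5-C3 rises to a double bond. The product is `CC(=O)O[C@H]1C=CC[C@@H]2COC(=O)[C@@H]21`, and the reacting atoms form a ring of six at an endo transition state.

How high would you put the climb from the structures alone? The forecaster reasoned that the acetoxy oxygen feeds the diene and that a single carbonyl pulls on the ring alkene. It judged both partners to be only moderately activated, so it expected a barrier of the usual kind for such pairings. For the reaction energy, the forecaster argued that trading two pi bonds for two sigma bonds should release plenty. It thought that the new bicyclic frame, the lost conjugation of enol ester and enoate, and the compressed acetoxy group would trim that gain.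

Now we need a convention: the level is ωB97M-V/def2-TZVP//B3LYP-D3(BJ)/def2-SVP in the gas phase and the energies are given in electronic energy, unless something else is named; a barrier is counted from the separated molecules. For this saddle point the calculation finds a barrier of 22.9 kcal/mol in electronic energy above the separated molecules at ωB97M-V/def2-TZVP//B3LYP-D3(BJ)/def2-SVP in the gas phase. On the height of the climb, the blind forecast of 22.0 kcal/mol for the barrier in electronic energy above the separated molecules at ωB97M-V/def2-TZVP//B3LYP-D3(BJ)/def2-SVP in the gas phase was 0.9 kcal/mol too low, which counts as a hit. The blind forecast of -26.0 kcal/mol for the reaction energy in electronic energy between the separate, relaxed molecules of the two sides at ωB97M-V/def2-TZVP//B3LYP-D3(BJ)/def2-SVP in the gas phase was 17.1 kcal/mol too high.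

Is that the only barrier you can quote for this saddle point? Walk through the kinds of energy with me. With vibrations in their ground states, going from electronic energy to electronic energy with zero-point energy at B3LYP-D3(BJ)/def2-SVP in the gas phase raises the barrier, counted from the separated molecules, by 1.8 kcal/mol. One rung on, going from electronic energy to enthalpy at B3LYP-D3(BJ)/def2-SVP in the gas phase moves the barrier, counted from the separated molecules, by 0.9 kcal/mol, which counts as about the same. Then comes the free energy: going from electronic energy to free energy (harmonic, 1 atm) at B3LYP-D3(BJ)/def2-SVP in the gas phase raises the barrier, counted from the separated molecules, by 15.8 kcal/mol. At the other standard state you get a barrier of 36.8 kcal/mol in free energy (harmonic, 1 M) above the separated molecules at ωB97M-V/def2-TZVP//B3LYP-D3(BJ)/def2-SVP in the gas phase.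

What about the softest vibrations? The treatment after Grimme places each vibration's entropy between that of a harmonic oscillator and that of a free rotor, closer to the rotor the softer the vibration, while zero-point energy and enthalpy stay harmonic. Treated that way, the same saddle point has a barrier of 39.1 kcal/mol in free energy (low modes after Grimme, 1 atm) above the separated molecules at ωB97M-V/def2-TZVP//B3LYP-D3(BJ)/def2-SVP in the gas phase.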